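`CC[N:5]=[N+:2]=[N-:3].CC(=O)OCC[C:4]#[CH:8]>>CC[n:5]1[n:2][n:3][cH:8][c:4]1CCOC(C)=O`

`CC[N:5]=[N+:2]=[N-:3].COC(=O)CC[C:4]#[CH:8]>>CC[n:5]1[n:2][n:3][cH:8][c:4]1CCC(=O)OC`

Each of the two reactions drawn here, read from left to right, is a 1,3-dipolar cycloaddition of an azide to an alkyne.

The single change between the two structures lies in the group at the end of the alkyne's side chain. In the acetoxymethyl member that group is a methylene carbon bonded to the oxygen of an acetate ester; in the (methoxycarbonyl)methyl member it is a methylene carbon bonded to the carbonyl carbon of a methyl ester. The ester is turned round within the chain, and the two alkynes are isomers. The azide is ethyl azide in both reactions, with the ethyl group on N5, N2 at the centre of the three nitrogens and N3 at the end. Each alkyne is terminal: C8 carries a hydrogen and C4 carries the side chain. In both reactions N5-C4 forms and N3-C8 forms. No bond breaks as drawn; N2-N3 and C4-C8, a triple bond in the alkyne, remain as bonds of the new ring. One methylene carbon lies between the changed group and C4, and the group touches no atom that gains a bond. Each product is a five-membered triazole ring of N5, N2, N3, C8 and C4, with the ethyl group on N5, a hydrogen on C8 and the ester-bearing side chain on C4.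

Two barriers that lie 1.0 kcal/mol or less apart count as too close to call; both members' barriers are counted from the separated molecules; the geometries come from the gas phase for both media; every barrier below is an electronic energy at B3LYP-D3(BJ)/def2-SVP.

The acetoxymethyl member comes to a barrier of 12.0 kcal/mol in the gas phase, the (methoxycarbonyl)methyl member to one of 12.6 kcal/mol: the two lie 0.6 kcal/mol apart, too close to call.

The acetoxymethyl member's barrier stands at 14.0 kcal/mol and the (methoxycarbonyl)methyl member's at 15.3 kcal/mol in a conductor-like polarizable continuum model of acetonitrile, a gap of 1.3 kcal/mol with the acetoxymethyl member as the lower.

The change from the gas phase to the conductor-like model of acetonitrile moves the acetoxymethyl member's barrier by +2.0 kcal/mol and the (methoxycarbonyl)methyl member's by +2.7 kcal/mol; the gap between the two, counted as the (methoxycarbonyl)methyl member's barrier less the acetoxymethyl member's, changes from +0.6 kcal/mol to +1.3 kcal/mol, by 0.7 kcal/mol.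

Across 420 counted pairs of 327 reactions in this class, a barrier's move has a median size of 2.0 kcal/mol, a gap's move one of 0.3 kcal/mol, and eight of ten gaps move by no more than 0.8 kcal/mol; among the 226 pairs with a called gap in the gas phase the order is the same in the conductor-like model of acetonitrile for 185, the other way round for none and too close to call for 41; this pair is one of those counted.

Where a further pair of the class comes in, carry the gap over from the gas phase to the conductor-like model of acetonitrile unchanged and allow 0.8 kcal/mol, which covers eight cases of ten; a barrier by itself moves by 2.0 kcal/mol in the median, at least twice as far as a gap (0.3 kcal/mol); these numbers are on the change of medium alone, not on how true the continuum model is.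

This pair's own move of the gap, 0.7 kcal/mol, lies within the 0.8 kcal/mol of eight in ten; and an order that cannot be called in the gas phase is called in the conductor-like model of acetonitrile: the lower barrier is the acetoxymethyl member's.

How often such an estimate holds was counted on some computed cases of the class; for further cases it may hold less often.

Outside that comparison, on the same geometries, the more reliable ωB97M-V/def2-TZVP gives gas-phase barriers of 19.1 kcal/mol for the acetoxymethyl member and 19.2 kcal/mol for the (methoxycarbonyl)methyl member.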